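I begin with what the forecaster could see. It had the drawn structures, the list of bonds that change, and the question. It had no number from any calculation. I put myself in the same chair.

The reactant is `[H]/N=[C:6]1\OC[C:9]1(C)[CH3:3]`. I read a four-membered ring there. C6 sits in it, with the ring oxygen, a ring methylene and C9. C6 also carries the exocyclic imine nitrogen. C9 carries two methyl groups, and C3 is the carbon of one, with H3 on it. The product is `[H]/N=[CH:6]/OC[C:9](C)=[CH2:3]`. The ring is open. C6 bears the former H3.

I list the changes. C9-C6 breaks. C3-H3 breaks. C6-H3 forms. C3-C9 rises to a double bond. The reacting atoms are H3, C3, C9 and C6, so they make a ring of four atoms at the saddle point.

Now the forecaster's reasoning. The forecaster pictured a single pericyclic event, which it mistook for one of the retro-ene kind; the drawn step is a four-centre elimination. It reasoned that opening the small ring should release energy. It thought that the nitrogen and the oxygen on C6 would stabilise the developing centre there by lone-pair donation. It argued that the methyl groups on C9 would make that carbon comfortable as an incipient alkene terminus. These effects should bring the barrier down, the forecaster reasoned, but it thought that shifting a hydrogen while cleaving a carbon-carbon bond would keep the activation from being small. For the geometry, the forecaster expected C9-C6 to be considerably stretched but not broken. It expected C3-H3 to be only moderately elongated, since it thought hydrogen transfer in cyclic transition states would sit near the midpoint. The forecaster reasoned that energy release would pull the transition state toward the reactant, while it thought that the bond cleavage present would pull the other way. Its guess for the position was central.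

Next, the calculation.

The data set of Grambow, Pattanaik and Green gives the saddle point and the energies at B97-D3/def2-mSVP: electronic energies in the gas phase, each side as the set optimised it. Ours, at B3LYP-D3(BJ)/def2-SVP on the set's geometries, are the bond orders (Wiberg, IAO basis), the IAO charges and any energy named at that level. The set checked that the motion of the imaginary mode fits the bonds that change, and it reports no path followed down from the saddle point.

I take the geometry before anything else. The reactant has C3-H3 at 1.10 Å in the reactant and C9-C6 at 1.53 Å. The saddle point shows lengths of 1.23 Å for C6-H3 and 1.66 Å for C3-H3 and 1.70 Å for C9-C6 at the transition state. On the two bonds to hydrogen: C6-H3 at the transition state, 1.23 Å, is shorter than C3-H3, 1.66 Å.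

Then the bond orders. The calculation gives a C6-H3 bond order of 0.65 at the transition state and a C3-C9 bond order of 1.16. On the two breaking bonds: the bond order of C9-C6 at the transition state, 0.68, is larger than that of C3-H3, 0.25. On how much of its change each has made: C3-H3 has made 74% of its change in bond order at the transition state, and C9-C6 has made 27% of its change in bond order. The forming bond is next: C6-H3 has made 71% of its change in bond order. Over the whole set, on average the three forming and breaking bonds stand at 57% of their change in bond order.

A look at the charges. The calculation gives -0.38 e on C3 in the reactant and 0.35 e on C6. At the saddle point it gives -0.18 e on C3 at the transition state and 0.26 e on C6.

Now the energies. How high is the saddle point? The calculation gives a barrier of 98.6 kcal/mol above the reactant. For the balance between the two sides it gives a reaction energy that comes to 6.2 kcal/mol. For the way back it gives a reverse barrier of 92.4 kcal/mol above the product. At this level the ring opening is uphill, so the forecaster's guess that it would release energy does not hold.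

I go through the verdicts item by item. On the ring bond: the blind forecast of 2.10 Å for C9-C6 at the transition state is 0.40 Å longer than the calculated value. On the methyl bond to hydrogen: the forecast of 1.35 Å for C3-H3 is 0.31 Å shorter than the calculated value. On the position of the saddle point: the blind forecast that the transition state would be central holds: this is a central transition state. On the height: the blind forecast of 38.0 kcal/mol for the barrier lies 60.6 kcal/mol under the calculated value.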